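`O=C[C:5]1=[CH:8][C@H:9](c2ccccc2)[N:2]=[N:3][CH2:4]1>>O=C[C:5](/[CH:8]=[CH:9]\c1ccccc1)=[CH2:4].[N:2]#[N:3]`

`F[C:5]1=[CH:8][C@@H:9](c2ccccc2)[N:2]=[N:3][CH2:4]1>>F[C:5](/[CH:8]=[CH:9]\c1ccccc1)=[CH2:4].[N:2]#[N:3]`

The two reactions drawn here belong to one class: read from left to right, each is a retro-Diels-Alder loss of dinitrogen from a 3,6-dihydropyridazine to a diene.

What stays the same in the formyl member and the fluoro member is the six-membered ring with its two neighbouring nitrogens. Going round it, C5 carries a double bond to C8, C8 is joined to C9, and C9 holds a hydrogen and a phenyl ring. C9 is bound to N2, N2 is double-bonded to N3, N3 is bound to the methylene carbon C4, and C4 closes back onto C5. In each member the bonds that break are C9-N2 and C4-N3. Across the carbons the drawn bonds shift: C9-C8 rises to a double bond, C8-C5 drops to a single bond, and C5-C4 rises to a double bond. N3-N2 leaves as the triple bond of dinitrogen. The one group that is changed stands on C5: a formyl group in the formyl member, a fluorine atom in the fluoro member. C5 keeps its three neighbours and loses no bond; it stands next to C4, which gives up its bond to N3. The products are dinitrogen and an open-chain diene running C4, C5, C8, C9, with the phenyl ring on C9 and the changed group on C5.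

Both members' barriers are counted from the reactant at its lowest located minimum; at 1.0 kcal/mol or less a gap counts as too close to call; the level and the medium stay the same throughout: B3LYP-D3(BJ)/def2-SVP, in the gas phase; each structure is optimised at B3LYP-D3(BJ)/def2-SVP, and the harmonic frequencies are computed on it at the same level; a zero-point-corrected energy holds the electronic energy and the zero-point energy of the harmonic vibrations.

In electronic energy, the formyl member has a barrier of 7.0 kcal/mol and the fluoro member one of 9.1 kcal/mol; between the two lies a gap of 2.1 kcal/mol, the formyl member being the lower.

In the zero-point-corrected energy the barrier is 5.2 kcal/mol for the formyl member and 7.2 kcal/mol for the fluoro member, a gap of 2.0 kcal/mol with the formyl member as the lower.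

The change from electronic energy to the zero-point-corrected energy moves the formyl member's barrier by -1.8 kcal/mol and the fluoro member's by -1.9 kcal/mol; the gap between the two, counted as the fluoro member's barrier less the formyl member's, changes from +2.1 kcal/mol to +2.0 kcal/mol, by 0.1 kcal/mol.

With 315 pairs of 253 reactions of this class counted, the median size of a barrier's move is 1.8 kcal/mol, that of a gap's move 0.1 kcal/mol; 0.3 kcal/mol or less is the move of eight gaps in ten; the order that is called in electronic energy, in 144 pairs, stands in the zero-point-corrected energy in 131, is turned round in none and is too close to call in 13; this pair is one of those counted.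

If a further pair of this class is in question, take the gap in electronic energy as the estimate of the gap in the zero-point-corrected energy, usually to within 0.3 kcal/mol; the barriers themselves move at least twice as far: 1.8 kcal/mol in the median against 0.1 kcal/mol; these numbers leave aside how near the harmonic treatment comes to the truth.

The gap of this pair moves by 0.1 kcal/mol, which lies within the 0.3 kcal/mol that covers eight cases of ten; the pair's order holds: the formyl member has the lower barrier in electronic energy and in the zero-point-corrected energy.

How often such an estimate holds was counted on some computed cases of the class; for further cases it may hold less often.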